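`COC(=O)[C:8]1=[C:1](OC(C)=O)[C@H:6]2O[C@@H:3]1[CH:7]=[CH:5]2`

A methyl ester group sits on C8 and an acetoxy group on C1, the two carbons of the substituted double bond in the reaction `COC(=O)[C:8]1=[C:1](OC(C)=O)[C@H:6]2O[C@@H:3]1[CH:7]=[CH:5]2>>COC(=O)[C:8]#[C:1]OC(C)=O.o1[cH:6][cH:5][cH:7][cH:3]1`. The step drawn here, read from left to right, is a retro-Diels-Alder loss of an alkyne from a 7-oxanorbornadiene to a furan. The reactant `COC(=O)[C:8]1=[C:1](OC(C)=O)[C@@H:6]2[CH:5]=[CH:7][C@H:3]1O2` is a bicycle: a six-membered carbon ring spanned by a single oxygen bridge. That oxygen links C3 and C6, the two bridgehead carbons, and each of them bears one hydrogen. C5 and C7 form the second double bond of the six-membered ring, and they carry one hydrogen each. The product side holds two separate molecules. One is the alkyne `COC(=O)[C:8]#[C:1]OC(C)=O`, in which C8 and C1 are the two ends of the triple bond. The other is the furan `[cH:7]1[cH:5][cH:6]o[cH:3]1`, a five-membered ring of four carbons and one oxygen with no substituent. Two bonds break, C6-C1 and C3-C8, and no bond forms between atoms that are apart in the reactant. The two breaking bonds differ at their alkene ends: C1 carries an oxygen atom, the acetoxy oxygen, and C8 carries a carbon atom, the carbonyl carbon of the ester. C8-C1 rises from a double to a triple bond. C6-C5 and C7-C3 each rise to a double bond of the furan, and C5-C7 drops to a single bond. The geometries, the harmonic frequencies and the energies all come from one level, B3LYP-D3(BJ)/def2-SVP in the gas phase; the class is one in which one molecule becomes two; both reaction energies are differences between the separate, relaxed molecules of the two sides, product side less reactant side; free energies are for ideal gases at 298.15 K, each species at 1 atm. The electronic reaction energy of this step, 27.2 kcal/mol, becomes 9.9 kcal/mol in free energy: the correction amounts to -17.3 kcal/mol. The entropy term alone comes to -15.1 kcal/mol: two molecules move and turn freely where one did, and what was vibration is now free motion; the remaining -2.2 kcal/mol of the correction comes from zero-point energy and thermal enthalpy. Across all classes, over 8,144 computed steps in which one molecule becomes two (none larger than 24 non-hydrogen atoms), the median correction is -15.1 kcal/mol, four in five from -17.1 kcal/mol to -13.3 kcal/mol; so a step of no known class is estimated by its electronic reaction energy less 15.1 kcal/mol, with 2.0 kcal/mol as the margin. That margin comes from the steps counted, most of which lose a small molecule, and does not hold for every class: many steps that split a molecule take off about 18 kcal/mol. Counting this class alone, 242 steps give a median correction of -15.6 kcal/mol, four in five between -17.3 kcal/mol and -14.8 kcal/mol; the step told here stands at the lower end of that range. The finer rule puts the reaction energy in free energy of a further step of the class at its electronic reaction energy less 15.6 kcal/mol, margin 1.7 kcal/mol, as far as that range reaches from the median; a margin here is on the correction alone, not on the reaction energy's own accuracy. The coarser rule, worked on this step, gives 12.1 kcal/mol where the calculation has 9.9 kcal/mol: 2.2 kcal/mol apart, outside the coarser rule's margin of 2.0 kcal/mol. With the class known, 27.2 kcal/mol less 15.6 kcal/mol comes to 11.6 kcal/mol, which leaves 1.7 kcal/mol to the computed 9.9 kcal/mol, inside the class's margin of 1.7 kcal/mol; on this step the class's rule is the closer of the two.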